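Let us start with what the forecaster can see, and what stays hidden. It can see the two drawings, `c1cc([NH2:5])[n:6]([CH3:3])c1` going to `c1c[c-]([NH2+:5][CH3:3])[n:6]c1`, and it is told which bonds change. It sees no length, no bond order and no energy from any calculation.

We read the drawings ourselves. The methyl carbon C3 sits on the ring nitrogen N6. The amino nitrogen N5 hangs on the ring carbon next to N6. C3-N6 breaks and C3-N5 forms. The reacting atoms then close a ring of four: C3, N5, the ring carbon between the nitrogens, and N6. The reactant is drawn neutral. The product is drawn with a positive formal charge on N5 and a negative one on the ring carbon that carries it.

Now the forecast. The forecaster pictured the methyl group bridging the two nitrogens, held by two partial bonds at once. It reasoned that a saturated carbon handed over from the front side could not reach the linear arrangement of a backside displacement, so both partial bonds should be weak. It reasoned that a charge-separated product without any surrounding medium should lie well above the neutral reactant. The forecaster concluded that the barrier would be very high. The forecaster argued that a step this costly should have a transition state looking like the product. It therefore expected the new bond to N5 to be the shorter of the two partial bonds, and it expected the bond to N6 to be the more stretched.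

We turn to the geometry. At the ends of the path the calculation gives C3-N6 measuring 1.45 Å at the reactant end of the path and C3-N5 measuring 1.49 Å at the product end of the path. At the saddle point it finds lengths of 2.16 Å for C3-N5 and 2.20 Å for C3-N6 at the transition state. The vibration there shows a single imaginary frequency of 565i cm-1, and the path runs in one stage.

How far has each bond travelled? A word on terms: by bond order is meant the Wiberg bond order in the IAO basis, by charge the IAO charge, at B3LYP-D3(BJ)/def2-SVP. The calculation gives a bond order of 0.43 for C3-N5 at the transition state and a bond order of 0.44 for C3-N6. On the same scale, on average the two forming and breaking bonds stand at 51% of their change in bond order. For the charges we look at the two nitrogens. The calculation gives N5 with a charge of -0.53 e at the reactant end of the path and N6 with a charge of -0.07 e. At the saddle point we have N5 with a charge of -0.37 e at the transition state and N6 with a charge of -0.27 e.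

Now we need energies, and a convention for them: barriers are counted from the minimum at the reactant end of the path; unless something else is named they are given in electronic energy, in the gas phase, at M06-2X/def2-TZVP//B3LYP-D3(BJ)/def2-SVP. For the whole step the calculation gives a reaction energy of 34.9 kcal/mol in electronic energy between the minima at the two ends of the path at M06-2X/def2-TZVP//B3LYP-D3(BJ)/def2-SVP in the gas phase. For the climb, the same saddle point gives a barrier in electronic energy above the minimum at the reactant end of the path in the gas phase of 87.0 kcal/mol at B3LYP-D3(BJ)/def2-SVP, 89.6 kcal/mol at ωB97M-V/def2-TZVP and 92.2 kcal/mol at M06-2X/def2-TZVP.

We go through the guesses one by one. On the height of the climb, the blind forecast of 65.0 kcal/mol for the barrier in electronic energy above the minimum at the reactant end of the path at M06-2X/def2-TZVP//B3LYP-D3(BJ)/def2-SVP in the gas phase came out 27.2 kcal/mol too low. On the new bond, the blind forecast of 1.95 Å for C3-N5 at the transition state came out 0.21 Å too short. On the old bond, the forecast of 2.15 Å for C3-N6 came out 0.05 Å too short, which counts as a hit. On where the saddle point lies along the path, the blind forecast that the transition state would be late does not hold: the transition state is central.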